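Which bonds change in the step `O=[c:9]1[o:8][c:3](-c2cccc(-c3ccccc3Cl)c2)[n:6][s:5]1>>O=[C:9]=[O:8].Clc1ccccc1-c1cccc([C:3]#[N+:6][S-:5])c1`, and how high is its barrier?

On C3 of `O=[c:9]1[o:8][c:3](-c2cccc(-c3ccccc3Cl)c2)[n:6][s:5]1` sits a phenyl ring; meta to that link this ring carries a second phenyl ring, which has a chlorine atom on the carbon next to the bond between the two rings. Beside C3 stand O8 and N6, both members of the five-membered ring. C9, the other carbon of that ring, has an exocyclic carbonyl oxygen and lies between O8 and S5, and S5 is bonded to N6. The step drawn here, read from left to right, is a loss of carbon dioxide from a 1,3,4-oxathiazol-2-one to a nitrile sulfide.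

The ring runs C9, O8, C3, N6, S5 and back to C9, and none of these five atoms carries hydrogen. Two ring bonds break: C3-O8 and S5-C9. These two breaks divide the five ring atoms into a pair, O8 and C9, and a chain of three, C3, N6 and S5. The two phenyl rings and the chlorine take no part in these changes and stay on C3. The pair, with the carbonyl oxygen still on C9, is `O=[C:9]=[O:8]`: C9-O8 is drawn there as a double bond, and C9 now has two oxygen atoms as its only neighbours. The chain of three is `[S-:5][N+:6]#[C:3]c1cccc(-c2ccccc2Cl)c1`: C3-N6 is drawn as a triple bond, C3 has the aryl group as its one other neighbour, N6 carries a formal positive charge, and S5, now the terminal atom, carries a formal negative charge.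

On geometries from B3LYP-D3(BJ)/def2-SVP throughout: electronic energies in the gas phase, with barriers from the reactant at its lowest located minimum. +7.7 kcal/mol: by so much this step's barrier moves from B3LYP-D3(BJ)/def2-SVP, 33.9 kcal/mol, to ωB97M-V/def2-TZVP, 41.6 kcal/mol. Of its class 97 steps are computed alike: for them that move has a median of +7.5 kcal/mol, and eight of ten lie between +6.5 kcal/mol and +8.0 kcal/mol: this step lies inside that span. What to allow for on a next step of this class computed alike: 1.0 kcal/mol around the barrier at B3LYP-D3(BJ)/def2-SVP with the class's median added, as in eight of ten or more of these steps. This step's own sum, 41.4 kcal/mol, misses its barrier at ωB97M-V/def2-TZVP by 0.2 kcal/mol: within the allowance.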